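A student asks: which bonds have to be made and broken in `CC(=O)N[CH:5]=[CH2:8].Fc1c(F)c(F)c([C:7](=[O:1])[O:4][OH:3])c(F)c1F>>CC(=O)N[C@H:5]1[CH2:8][O:3]1.Fc1c(F)c(F)c([C:7]([OH:1])=[O:4])c(F)c1F`, and how far does the barrier of this step depend on the way it is computed?

As drawn, from left to right, this step is an epoxidation of an alkene by a peracid (the Prilezhaev reaction).

Start with the bonds, taken by their labels. C8-O3 and C5-O3 form, and H3-O1 forms as well. O3-H3 breaks and O3-O4 breaks. Three further bonds keep their atoms and change in order: C8-C5 drops to a single bond, C7-O1 drops to a single bond, and O4-C7 rises to a double bond.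

Now the molecules that carry these atoms. The alkene is a vinyl group on the nitrogen of an acetamide. C8 is a methylene end with two hydrogens, and C5 bears one hydrogen and the amide nitrogen, whose carbonyl carbon carries a methyl group. The two ends of C8-C5 thus differ in what they bear: nitrogen stands at C5 alone.

The peracid holds the chain C7, O4, O3, H3. O3 is the outer peroxide oxygen and bears H3, O4 links it to C7, and C7 also carries the carbonyl oxygen O1 and a benzene ring. That ring bears five fluorine atoms, one on every ring carbon other than the one joined to C7.

New on the right is a three-membered ring of C5, C8 and O3, an epoxide in which C5 is drawn with a defined configuration. The peracid has become a carboxylic acid: C7 now bears O4 as its carbonyl oxygen and O1 as the hydroxyl oxygen with H3.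

The geometries come from B3LYP-D3(BJ)/def2-SVP; the barriers, electronic energies in the gas phase, count from the separated molecules. From M06-2X/def2-TZVP to ωB97M-V/def2-TZVP this step's barrier goes from 21.4 kcal/mol to 18.0 kcal/mol: by -3.4 kcal/mol. Among the 149 steps of its class computed alike the median move is -3.9 kcal/mol; between -4.4 kcal/mol and -3.1 kcal/mol lie eight of ten: this step lies inside that span. In eight of ten or more of these steps the class's median, added to the barrier at M06-2X/def2-TZVP, gave the barrier at ωB97M-V/def2-TZVP to within 0.8 kcal/mol: on a next step of the class computed alike allow for that much. This step's own sum, 17.5 kcal/mol, misses its barrier at ωB97M-V/def2-TZVP by 0.5 kcal/mol: within the allowance.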